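`[CH2:7]=[O+:4][O-:1].C[C:8](C)=[CH2:9]`

Two bonds have to form, C7-C9 and O1-C8, in the reaction `[CH2:7]=[O+:4][O-:1].C[C:8](C)=[CH2:9]>>C[C:8]1(C)[O:1][O:4][CH2:7][CH2:9]1`.

As drawn, from left to right, this step is a 1,3-dipolar cycloaddition of a carbonyl oxide to an alkene.

On the left stands the carbonyl oxide, a chain of three heavy atoms: the methylene carbon C7 is double-bonded to the central oxygen O4, which carries a formal positive charge, and O4 is bonded to the terminal oxygen O1, which carries a formal negative charge. Its partner is the alkene, whose double bond joins C9, a methylene end, to C8, which bears two methyl groups. On the right stands one neutral molecule, a five-membered cyclic peroxide. C7-C9 forms between the two methylene carbons, and O1-C8 forms at the carbon with the methyl groups. No drawn bond breaks outright: C7-O4 drops to a single bond, and C9-C8 drops to a single bond. The formal charges on O4 and O1 are gone.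

The energies are electronic, in the gas phase; both levels are run on one set of geometries, from B3LYP-D3(BJ)/def2-SVP; each reaction energy is taken between the separate, relaxed molecules of the two sides. The reaction energy of this step is -69.6 kcal/mol at B3LYP-D3(BJ)/def2-SVP, -62.7 kcal/mol at B3LYP-D3(BJ)/def2-TZVP: the reaction energy shifts by +6.9 kcal/mol. In this class, with 241 steps counted, the shift has its median at +7.1 kcal/mol; +6.5 kcal/mol to +8.1 kcal/mol holds eight of ten; this step, one of those counted, lies inside that span. With a further step of this class in hand, the estimate of the reaction energy at B3LYP-D3(BJ)/def2-TZVP is the value at B3LYP-D3(BJ)/def2-SVP plus 7.1 kcal/mol, with a margin of 1.0 kcal/mol, as far as that span reaches from the median; the margin is on the shift between the two levels alone, not on how accurate either level is. Worked on this step, -69.6 kcal/mol plus 7.1 kcal/mol makes -62.5 kcal/mol; at B3LYP-D3(BJ)/def2-TZVP the calculation gives -62.7 kcal/mol, 0.2 kcal/mol away, inside the margin. This step's reaction energy is better taken from ωB97M-V/def2-TZVP, which on the same geometries gives -73.4 kcal/mol.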